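Let us start with what is drawn. The diene `[CH2:8]=[CH:1]/[CH:6]=[CH:4]/SC` carries a methylthio group on C4, one end of the chain that runs through C6 and C1 to the methylene end C8. The alkene `[CH2:9]=[CH:3]C(=O)OC` has its ester group on C3, and C9 is a plain methylene. In the product `COC(=O)[C@@H:3]1[CH2:9][CH2:8][CH:1]=[CH:6][C@H:4]1SC` the sulfur group and the ester group sit on neighbouring ring carbons. C8-C9 forms and C4-C3 forms. C1-C6 rises to a double bond, while C8-C1, C6-C4 and C9-C3 drop to single bonds. At the saddle point the reacting atoms make a ring of six, in the exo arrangement with the ester carbonyl group s-cis to the C9-C3 double bond.

What would one say without any calculation? The forecaster reasoned that the sulfur group pushes electron density toward the other end of the diene. It reasoned that the ester group pulls density out of the alkene, so that the two partners should suit each other. The forecaster expected the sulfur group to bring the barrier down against an unsubstituted diene. For the reaction energy the forecaster argued that trading two pi bonds for two sigma bonds should release a good deal of energy. It thought that the lost conjugation of sulfur and ester with their alkenes would take some of that back.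

Now we need a convention: barriers are counted from the separated molecules; unless something else is named they are given in electronic energy, in the gas phase, at ωB97M-V/def2-TZVP//B3LYP-D3(BJ)/def2-SVP. With that fixed, the saddle point comes out with a barrier of 15.4 kcal/mol in electronic energy above the separated molecules at ωB97M-V/def2-TZVP//B3LYP-D3(BJ)/def2-SVP in the gas phase. The blind forecast of 17.0 kcal/mol for the barrier in electronic energy above the separated molecules at ωB97M-V/def2-TZVP//B3LYP-D3(BJ)/def2-SVP in the gas phase lies 1.6 kcal/mol over the calculated value and counts as a hit. On the energy of the ring closure as a whole, the blind forecast of -36.0 kcal/mol for the reaction energy in electronic energy between the separate, relaxed molecules of the two sides at ωB97M-V/def2-TZVP//B3LYP-D3(BJ)/def2-SVP in the gas phase lies 10.2 kcal/mol over the calculated value.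

From where do we count? The two partners form a complex on the way in, and from that starting point we get a barrier of 20.0 kcal/mol in electronic energy above the complex of the two partners at ωB97M-V/def2-TZVP//B3LYP-D3(BJ)/def2-SVP in the gas phase. At the level of the geometries, counted from the complex of the two partners the barrier in electronic energy at B3LYP-D3(BJ)/def2-SVP in the gas phase is 6.9 kcal/mol higher than counted from the separated molecules. One caution: in a basis of this size each partner borrows the other's basis functions once the two are close, which lowers the complex and the transition state by a few kcal/mol against the separated molecules (basis-set superposition).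

Next we keep the geometries and change the level: the barrier in electronic energy above the separated molecules in the gas phase, always with the saddle point and the minima on both sides as optimised at B3LYP-D3(BJ)/def2-SVP, comes to 7.4 kcal/mol at B3LYP-D3(BJ)/def2-SVP, 11.5 kcal/mol at B3LYP-D3(BJ)/def2-TZVP, 14.0 kcal/mol at M06-2X/def2-TZVP and 15.4 kcal/mol at ωB97M-V/def2-TZVP. Taking the shifts one at a time, set against B3LYP-D3(BJ)/def2-SVP, B3LYP-D3(BJ)/def2-TZVP//B3LYP-D3(BJ)/def2-SVP raises the barrier, counted from the separated molecules, by 4.1 kcal/mol, both in electronic energy in the gas phase. For the other functional, set against B3LYP-D3(BJ)/def2-SVP, M06-2X/def2-TZVP//B3LYP-D3(BJ)/def2-SVP raises the barrier, counted from the separated molecules, by 6.7 kcal/mol, both in electronic energy in the gas phase.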